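Let us put on the board what the forecaster could see, and what not. It could see the reactant `[H]/N=[C:2](C)/[N:8]=[C:3](/C)[O:6]C` and the two products, `[H]/N=[C:2](\C)[O:6]C` and `C[C:3]#[N:8]`, and it was told which bonds change. It saw no number of any calculation. From the drawing alone we read this: C2 is bonded to N8, N8 is doubly bonded to C3, and C3 bears the methoxy oxygen O6. In the products O6 sits on C2, and C3 and N8 make up the nitrile. So C2-O6 forms, C2-N8 breaks, C3-O6 breaks, and the four reacting atoms make a ring of four at the saddle point.

Now the reasoning. The forecaster expected a four-membered transition state to be costly. It reasoned that a lone pair on the oxygen could attack C2, so that the oxygen would not need the electrons of the breaking bond. It expected the leaving fragment to be helped by its methyl group. The forecaster concluded that the barrier should come out clearly beneath that of a forbidden shift, though it would remain considerable. For the geometry, the forecaster pictured the methoxy group bridging the two carbons, with C2-O6 expected to be partly made. It thought that C2-N8 would be stretched only moderately beyond its single-bond length, since it assumed that this cleavage would be less advanced than the oxygen transfer. With the oxygen between the carbons and C2-N8 thought to be largely intact, the forecaster judged the structure neither reactant-like nor product-like, and it guessed a central transition state.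

The RGD1 data set reports no path followed from this saddle point at a DFT level; it assigned the saddle point to this reaction with a trained classifier. The saddle point and the energies are the set's: electronic energies at B3LYP-D3/TZVP in the gas phase, each side as the set optimised it, each molecule on its own. Ours, at B3LYP-D3(BJ)/def2-SVP on the set's geometries, are the bond orders (Wiberg, IAO basis) and the IAO charges.

We begin with the new bond to oxygen. The optimised saddle point has a C2-O6 distance of 1.76 Å at the transition state. On that distance, the forecast of 1.90 Å for C2-O6 was 0.14 Å too long, which counts as a hit. Next we ask about the bond to nitrogen that has to go, and here the structure shows a C2-N8 distance of 1.93 Å. The forecast of 1.55 Å for C2-N8 was 0.38 Å too short. The third side of the ring is the old bond to oxygen, and we find a C3-O6 distance of 1.69 Å.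

The bond orders describe the same picture in another currency. Around the ring we have C2-O6 with a bond order of 0.51, C2-N8 with a bond order of 0.40 and C3-O6 with a bond order of 0.53. The fourth side, the one that becomes the nitrile, appears as C3-N8 with a bond order of 2.26. Expressed as shares of each bond's change: C2-O6 has made 48% of its change in bond order, and C2-N8 has made 65% of its change in bond order. For the old bond to oxygen, C3-O6 has made 50% of its change in bond order. Comparing the two bonds at C2, C2-N8 is further along than C2-O6 at the transition state. The forecaster's guess that the C2-N8 cleavage would be less advanced than the oxygen transfer does not hold. Over the whole ring, on average the three forming and breaking bonds stand at 54% of their change in bond order at the transition state, and the analysis assigns a synchronicity of 0.90 at the transition state. As to where the saddle point stands between the two sides, the blind forecast that the transition state would be central holds: this is a central transition state.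

That leaves the energies. For the two sides against each other the calculation gives a reaction energy of 3.3 kcal/mol. For the back reaction there is a reverse barrier above the separate products that comes to 65.5 kcal/mol. In the forward direction the data set has a 68.8 kcal/mol barrier above the reactant. Concerning this height, the blind forecast of 45.0 kcal/mol for the barrier was 23.8 kcal/mol too low.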